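`COC(=O)[CH:3]=[N+:6]=[N-:9].COC(=O)CC[C:8]#[CH:2]`

How high is the barrier when this diazo compound meets this alkyne, and where on the path does it stand?

Begin with the ring of five atoms in which the bonds change: C3, N6, N9, C2 and C8. Here is the reaction as drawn, with those atoms labelled: `COC(=O)[CH:3]=[N+:6]=[N-:9].COC(=O)CC[C:8]#[CH:2]>>COC(=O)CC[C:8]1=[CH:2][N:9]=[N:6][C@H:3]1C(=O)OC`. The step drawn here, read from left to right, is a 1,3-dipolar cycloaddition of a diazo compound to an alkyne.

Now read the two partners slowly, one at a time. In the diazo compound, C3 carries a hydrogen and a methyl ester group. C3 is double-bonded to N6, and N6 is double-bonded to the end atom N9. The drawing puts a formal positive charge on N6 and a formal negative charge on N9. The chain of three atoms thus has C3 and N9 at its ends and N6 in the middle. In the alkyne, C2 is the terminal carbon and carries a hydrogen, while C8 carries a two-carbon chain that ends in a second methyl ester group.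

Compare this with the right-hand side. Two bonds form, C3-C8 and N9-C2, and these close the ring, with three of its atoms from the diazo compound and two from the alkyne. C3-N6 drops to a single bond. C8-C2 is drawn triple on the left and double on the right. In the drawn product, C3 is a ring carbon with single bonds to N6, C8, its hydrogen and the ester group, and N6 and N9 are joined by a double bond.

With the structures read, we can follow the atoms along the path. For what comes next, energies are given in electronic energy at B3LYP-D3(BJ)/def2-SVP in the gas phase and a barrier is counted from the complex of the two partners, unless something else is named. By bond order is meant the Wiberg bond order in the IAO basis. Look at the pairs C3-C8 and N9-C2. 3% of the way along the stretch of the path in which the bonds change, the electronic energy at B3LYP-D3(BJ)/def2-SVP in the gas phase lies 13.7 kcal/mol above the complex of the two partners; C3-C8 measures 2.61 Å (bond order 0.06), N9-C2 measures 2.51 Å (0.06).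

Where does the transition state lie? The transition state lies at 34% of the stretch of the path in which the bonds change.

How high does that point stand? The calculation gives a barrier that comes to 22.6 kcal/mol in electronic energy above the complex of the two partners at B3LYP-D3(BJ)/def2-SVP in the gas phase. Beside it stands a barrier that comes to 25.3 kcal/mol in electronic energy above the complex of the two partners at ωB97M-V/def2-TZVP//B3LYP-D3(BJ)/def2-SVP in the gas phase.

How far have C3-C8 and N9-C2 come at that point? At the transition state the two forming bonds stand, on average, at 29% of their change in bond order; under 40% counts as early and over 60% as late, so it is early; the per cent of the stretch measures something else, the place on the way. Along the path the bonds change in one stage.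

Now return to C3-C8 and N9-C2 once more, at a point past the transition state. 75% of the way along the stretch of the path in which the bonds change, the electronic energy at B3LYP-D3(BJ)/def2-SVP in the gas phase lies 5.3 kcal/mol below the complex of the two partners; C3-C8 measures 1.78 Å (bond order 0.82), N9-C2 measures 1.81 Å (0.81). The path goes on beyond the point at 75% of that stretch: the energy there is still 32.9 kcal/mol above the minimum at the product end of the path. The step as drawn comes out with a reaction energy of -38.2 kcal/mol in electronic energy between the minima at the two ends of the path at B3LYP-D3(BJ)/def2-SVP in the gas phase.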